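`CS[C:2]([O:7][CH2:6][CH3:3])=[S:8]`

H3-S8 has to form, H3-C3 has to break and C6-O7 has to break, and you can read all three off the drawing: `CS[C:2]([O:7][CH2:6][CH3:3])=[S:8]>>[CH2:3]=[CH2:6].CS[C:2](=[O:7])[SH:8]`. The step drawn here, read from left to right, is a Chugaev elimination.

What do you have on the left? One molecule, `[CH3:3][CH2:6][O:7][C:2](=[S:8])SC`. Its centre is C2, and C2 carries three neighbours: S8 through a double bond, O7 through a single bond, and the sulfur of a methylthio group through a single bond. O7 carries an ethyl group. Take that group apart and you find C6, the methylene carbon bonded to O7, and C3, the methyl carbon bonded to C6, with H3 as one of the three hydrogens on C3.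

What else sits at the reacting atoms? C3 and C6 carry hydrogens and no further substituent. The methylthio group on C2 is the one extra group, and its bond to C2 stands as drawn on both sides.

Now take the changes one at a time. Which bond forms? H3-S8. Which bonds break? H3-C3 and C6-O7, two bonds. And the rest? C3-C6 rises to a double bond, O7-C2 rises to a double bond, and C2-S8 drops to a single bond. Those three count as neither made nor broken: each changes its order.

What shape do the reacting atoms take at the saddle point? They form a ring of six atoms. Follow it round: H3 to S8, S8 to C2, C2 to O7, O7 to C6, C6 to C3, and C3 to H3.

What is new on the right? Two molecules stand there: ethene, `C=C`, and `CS[C:2](=[O:7])[SH:8]`, which has a carbonyl group at C2 and a hydrogen on S8.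

Both barriers count from the reactant at its lowest located minimum, at B3LYP-D3(BJ)/def2-SVP, with geometries and harmonic frequencies of that level, as an ideal gas at 298.15 K and 1 atm; in this class one molecule passes through the saddle point. Added here are the changes in zero-point energy and thermal enthalpy and the entropy term, which is minus the temperature times the change in entropy. In electronic energy 40.0 kcal/mol, in free energy 34.9 kcal/mol: this reaction's correction comes to -5.1 kcal/mol. One molecule keeps its translation and nearly all its rotation: the entropy term alone comes to -0.4 kcal/mol. Over 109 counted reactions of the class: a median of -4.8 kcal/mol, -5.9 kcal/mol to -3.2 kcal/mol for four in five; here it lies inside that range. A margin of 1.6 kcal/mol around the electronic barrier less 4.8 kcal/mol took in at least four in five of these reactions: keep it for a further reaction. 40.0 kcal/mol less 4.8 kcal/mol leaves 35.2 kcal/mol; computed: 34.9 kcal/mol; the gap, 0.3 kcal/mol, lies inside the margin.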